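How high is the barrier of the step `C[S:2]Cc1cccc(Cl)c1.CC(=O)[CH2:4][Br:3]>>CC(=O)[CH2:4][S@+:2](C)Cc1cccc(Cl)c1.[Br-:3]`, and which of the numbers for its one saddle point carries which meaning?

The sulfur S2 carries a methyl group and a benzyl group whose ring has a chlorine in the meta position. C4 is a methylene carbon bonded to Br3 and to the carbonyl carbon of a ketone group, and a methyl group sits on the other side of that carbonyl carbon. S2-C4 forms and C4-Br3 breaks, so S2 ends with three carbon substituents and a positive formal charge, and Br3 departs as bromide.

As drawn, from left to right, this step is a bimolecular alkylation of a sulfide by an alkyl halide to a sulfonium salt.

The forecaster reasoned that the distant chlorine should only slightly reduce the nucleophilicity of the sulfur. It judged a soft and polarizable sulfur to be well matched to a carbon-bromine electrophile. The forecaster argued that the adjacent carbonyl group should lower the energy of the transition state by overlap with the forming and breaking bonds. It thought bromide a good leaving group. The barrier was expected to lie clearly below that of a simple alkyl bromide. The forecaster thought the new carbon-sulfur bond somewhat weaker than the carbon-bromine bond lost. It reasoned that a polar continuum would compensate by solvating the separate cation and anion. The forecaster concluded that the step should run downhill in electronic energy.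

For all that comes now, energies are given in electronic energy at ωB97M-V/def2-TZVP//B3LYP-D3(BJ)/ma-def2-SVP (with p functions on hydrogen) in a conductor-like polarizable continuum model of acetonitrile, unless something else is named, and a barrier is counted from the separated molecules; the geometries were optimised in that medium too.

Starting from the bare electronic energy, the calculation reaches a barrier in electronic energy above the separated molecules at ωB97M-V/def2-TZVP//B3LYP-D3(BJ)/ma-def2-SVP (with p functions on hydrogen) in a conductor-like polarizable continuum model of acetonitrile that comes to 15.2 kcal/mol. The blind forecast of 17.0 kcal/mol for the barrier in electronic energy above the separated molecules at ωB97M-V/def2-TZVP//B3LYP-D3(BJ)/ma-def2-SVP (with p functions on hydrogen) in a conductor-like polarizable continuum model of acetonitrile came out 1.8 kcal/mol too high, which counts as a hit.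

Zero-point energy is the vibrational energy that a molecule keeps even in its lowest state. With that term included, the saddle point shows a barrier in electronic energy with zero-point energy above the separated molecules at ωB97M-V/def2-TZVP//B3LYP-D3(BJ)/ma-def2-SVP (with p functions on hydrogen) in a conductor-like polarizable continuum model of acetonitrile that comes to 15.8 kcal/mol. Going from electronic energy to electronic energy with zero-point energy at B3LYP-D3(BJ)/ma-def2-SVP (with p functions on hydrogen) in a conductor-like polarizable continuum model of acetonitrile moves the barrier, counted from the separated molecules, by 0.6 kcal/mol, which counts as about the same.

Enthalpy comes next, with a barrier in enthalpy above the separated molecules at ωB97M-V/def2-TZVP//B3LYP-D3(BJ)/ma-def2-SVP (with p functions on hydrogen) in a conductor-like polarizable continuum model of acetonitrile that comes to 15.9 kcal/mol. Going from electronic energy to enthalpy at B3LYP-D3(BJ)/ma-def2-SVP (with p functions on hydrogen) in a conductor-like polarizable continuum model of acetonitrile moves the barrier, counted from the separated molecules, by 0.7 kcal/mol, which counts as about the same.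

Free energy follows, and the same saddle point now has a barrier in free energy (harmonic, 1 atm) above the separated molecules at ωB97M-V/def2-TZVP//B3LYP-D3(BJ)/ma-def2-SVP (with p functions on hydrogen) in a conductor-like polarizable continuum model of acetonitrile that comes to 27.8 kcal/mol. Going from electronic energy to free energy (harmonic, 1 atm) at B3LYP-D3(BJ)/ma-def2-SVP (with p functions on hydrogen) in a conductor-like polarizable continuum model of acetonitrile raises the barrier, counted from the separated molecules, by 12.6 kcal/mol.

The treatment of the low modes is the next choice, and it leads to a barrier in free energy (low modes after Grimme, 1 atm) above the separated molecules at ωB97M-V/def2-TZVP//B3LYP-D3(BJ)/ma-def2-SVP (with p functions on hydrogen) in a conductor-like polarizable continuum model of acetonitrile that comes to 29.2 kcal/mol. Going from electronic energy to free energy (low modes after Grimme, 1 atm) at B3LYP-D3(BJ)/ma-def2-SVP (with p functions on hydrogen) in a conductor-like polarizable continuum model of acetonitrile raises the barrier, counted from the separated molecules, by 14.0 kcal/mol.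

The standard state is the remaining choice, and the calculation has a barrier in free energy (harmonic, 1 M) above the separated molecules at ωB97M-V/def2-TZVP//B3LYP-D3(BJ)/ma-def2-SVP (with p functions on hydrogen) in a conductor-like polarizable continuum model of acetonitrile that comes to 25.9 kcal/mol. The low-mode treatment on that standard state leaves a barrier in free energy (low modes after Grimme, 1 M) above the separated molecules at ωB97M-V/def2-TZVP//B3LYP-D3(BJ)/ma-def2-SVP (with p functions on hydrogen) in a conductor-like polarizable continuum model of acetonitrile that comes to 27.3 kcal/mol.

Where does the step lead? The path has a -8.2 kcal/mol reaction energy in electronic energy between the minima at the two ends of the path at ωB97M-V/def2-TZVP//B3LYP-D3(BJ)/ma-def2-SVP (with p functions on hydrogen) in a conductor-like polarizable continuum model of acetonitrile. It also shows a -8.1 kcal/mol reaction energy in electronic energy between the minima at the two ends of the path at B3LYP-D3(BJ)/ma-def2-SVP (with p functions on hydrogen) in a conductor-like polarizable continuum model of acetonitrile. Finally comes a -7.5 kcal/mol reaction energy in electronic energy between the separate, relaxed molecules of the two sides at ωB97M-V/def2-TZVP//B3LYP-D3(BJ)/ma-def2-SVP (with p functions on hydrogen) in a conductor-like polarizable continuum model of acetonitrile. The blind forecast of -4.0 kcal/mol for the reaction energy in electronic energy between the separate, relaxed molecules of the two sides at ωB97M-V/def2-TZVP//B3LYP-D3(BJ)/ma-def2-SVP (with p functions on hydrogen) in a conductor-like polarizable continuum model of acetonitrile came out 3.5 kcal/mol too high.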